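You start from the groups around the sulfur atom in this reaction: `CC[C:4]1=[CH:10][CH2:8][S:5](=O)(=O)[CH2:7][CH:2]=[C:3]1C>>CC/[C:4]([CH:10]=[CH2:8])=[C:3](\C)[CH:2]=[CH2:7].O=[S:5]=O`.

The step drawn here, read from left to right, is a cheletropic loss of sulfur dioxide from a 2,7-dihydrothiepine 1,1-dioxide to a hexa-1,3,5-triene whose middle double bond is cis along the chain. In the triene that forms, the chain runs cis through the middle double bond, so the two other groups on that bond, one of them a methyl group, stand cis to each other; whether the bond is labelled E or Z depends only on the priority ranks of its groups.

What sits at the reacting atoms? In the reactant `CC[C:4]1=[CH:10][CH2:8][S:5](=O)(=O)[CH2:7][CH:2]=[C:3]1C`, S5 carries two oxygen atoms and is bonded to two methylene carbons, C7 and C8, in a ring of seven atoms. Next to those carbons stand the alkene carbons C2 and C10, each with one hydrogen. C2 is double-bonded to C3, which bears a methyl group, and C10 is double-bonded to C4, which bears an ethyl group. C3 and C4 are joined to each other by a single bond.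

Which bonds change? C8-S5 and C7-S5 break, and S5 with its two oxygen atoms comes away as sulfur dioxide, `O=S=O`. In the carbon chain of `[CH2:7]=[CH:2]/[C:3](C)=[C:4](\[CH:10]=[CH2:8])CC`, C8-C10, C4-C3 and C2-C7 each rise to a double bond, while C10-C4 and C3-C2 each drop to a single bond. You can now read C7 and C8 as the two methylene ends of the triene, and the methyl and ethyl groups stand on its middle double bond.

All barriers rest on electronic energies from B3LYP-D3(BJ)/def2-SVP; no structure was relaxed in a solvent model: each such model acts on the gas-phase geometries as they are; every barrier is taken from the reactant at its lowest located minimum. In the gas phase this step's barrier is 23.7 kcal/mol; in a conductor-like polarizable continuum model of toluene it is 24.4 kcal/mol, a shift of +0.7 kcal/mol with the change of medium. Taking the 137 counted steps of the class together, the same change of medium shifts the barrier by +0.6 kcal/mol in the median, and by +0.1 kcal/mol to +0.8 kcal/mol in eight of ten; this step belongs to those counted and lies within that span. Turning to a further step of this class, the estimate of the barrier in the conductor-like model of toluene is the value in the gas phase plus 0.6 kcal/mol, the margin being 0.5 kcal/mol, the span's greatest distance from the median; the margin speaks of the shift alone and leaves open whether the continuum model is right; at 0.5 kcal/mol the margin is over half of the median's 0.6 kcal/mol: the rule says which way the barrier shifts rather than how far. With this step's own numbers the rule reads 23.7 kcal/mol plus 0.6 kcal/mol, or 24.3 kcal/mol; the barrier computed in the conductor-like model of toluene is 24.4 kcal/mol; the two lie 0.1 kcal/mol apart, inside the margin; with nothing added the gap would be 0.7 kcal/mol. On the same geometries the more reliable ωB97M-V/def2-TZVP gives this step a gas-phase barrier of 40.8 kcal/mol.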